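`C/[CH:3]=[CH:4]\O.C=[C:5](C)[NH:2]N`

The ring in which the bonds change joins four atoms at the saddle point, C3, C4, C5 and N2, in the reaction `C/[CH:3]=[CH:4]\O.C=[C:5](C)[NH:2]N>>C=[C:5](C)[C@@H:4](O)[C@@H:3](C)[NH:2]N`.

Sorted by what happens to the bonds, this step stands with steps that start from two molecules, from a public data set, recomputed at one level, in which likewise a carbon-carbon bond forms, a carbon-nitrogen bond forms, a carbon-nitrogen bond breaks and a carbon-carbon double bond becomes a single bond. In the steps of one class the same bonds change and the same ones share an atom; the members have at most 10 non-hydrogen atoms.

What are the two molecules? One is an enol: C3 and C4 share a carbon-carbon double bond, C3 bears a methyl group and one hydrogen, and C4 bears a hydroxyl group and one hydrogen. The other is a hydrazine with an alkenyl group on one nitrogen: C5 bears a methylene end through a double bond, a methyl group and N2, while N2 bears one hydrogen and a terminal amino group.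

Which bonds change? C5-C4 forms between the substituted carbon of the alkenyl group and the hydroxyl-bearing carbon of the enol. N2-C3 forms between the inner nitrogen and the methyl-bearing carbon of the enol. N2-C5 breaks, and C4-C3 drops to a single bond.

What is new in the product? C3 now bears N2 along with its methyl group and hydrogen, C4 bears C5 along with its hydroxyl group and hydrogen, and both are stereocentres as drawn.

One level throughout, B3LYP-D3(BJ)/def2-SVP, gas phase, geometries and harmonic frequencies included; in this class two molecules meet at the saddle point; each barrier is taken from the separated molecules. A barrier with zero-point energy is the electronic barrier plus the change in the energy that vibrations retain at absolute zero. For this step the calculation gives 64.6 kcal/mol in electronic energy and 65.1 kcal/mol with zero-point energy: its correction is +0.5 kcal/mol. Among 210 steps of this class the correction runs from +0.3 kcal/mol to +1.9 kcal/mol in four cases of five, with +1.1 kcal/mol as its median; the step told here lies inside that range. Adding 1.1 kcal/mol to the electronic barrier of each of these steps gave the one with zero-point energy to within 0.8 kcal/mol in at least four cases in five: the margin to keep. Here: 65.7 kcal/mol by the sum, 65.1 kcal/mol by the calculation: 0.6 kcal/mol apart, inside the margin.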